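Bonds first, for `CC[C@:2]1(C(=O)N(C)C)[CH2:3][C:1](=O)[O:6]1>>CC[C:2](C(=O)N(C)C)=[CH2:3].O=[C:1]=[O:6]`: C3-C1 and C2-O6 are the two that break. The other two atom pairs stay bonded, and each gains something: C3-C2 rises to a double bond, and O6-C1 rises to a double bond. Reading the reactant, the ring is four-membered, with C2, C3, C1 and O6 in turn. C1 is the carbonyl carbon, C3 is the ring methylene, and C2 carries the ethyl group and the dimethylamide group. On the product side, C3 ends up as the methylene end of the alkene, while C1 and O6 leave with the carbonyl oxygen as carbon dioxide. As drawn, from left to right, this step is a loss of carbon dioxide from a beta-lactone ([2+2] cycloreversion to an alkene).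

Note to self: all of this concerns one saddle point. It and the minima on both sides were optimised at B3LYP-D3(BJ)/def2-SVP in the gas phase, and every other level here is a single point on those geometries. So what is open? How high does the saddle point stand above the reactant? What does that barrier come to at each single-point level? How far apart are the numbers, and what happens to the reaction energy? Convention for these notes: energies are given in electronic energy at B3LYP-D3(BJ)/def2-SVP in the gas phase, unless something else is named, and a barrier is counted from the reactant at its lowest located minimum.

Begin with the level that produced the geometries. For this step, the calculation finds a barrier in electronic energy above the reactant at its lowest located minimum at B3LYP-D3(BJ)/def2-SVP in the gas phase that comes to 34.5 kcal/mol. The two single-point levels share a basis set, so I take them one functional after the other. The first of them yields a barrier in electronic energy above the reactant at its lowest located minimum at B3LYP/6-31G(d)//B3LYP-D3(BJ)/def2-SVP in the gas phase that comes to 34.8 kcal/mol. The second yields a barrier in electronic energy above the reactant at its lowest located minimum at M06-2X/6-31G(d)//B3LYP-D3(BJ)/def2-SVP in the gas phase that comes to 45.6 kcal/mol.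

Now the two ends of the step, with the alkene and carbon dioxide apart from each other. The computed starting value is a -6.8 kcal/mol reaction energy in electronic energy between the separate, relaxed molecules of the two sides at B3LYP-D3(BJ)/def2-SVP in the gas phase. The first single-point level brings a -10.1 kcal/mol reaction energy in electronic energy between the separate, relaxed molecules of the two sides at B3LYP/6-31G(d)//B3LYP-D3(BJ)/def2-SVP in the gas phase. The second brings a -1.6 kcal/mol reaction energy in electronic energy between the separate, relaxed molecules of the two sides at M06-2X/6-31G(d)//B3LYP-D3(BJ)/def2-SVP in the gas phase.

Back to the saddle point for the direct comparison, in the same order of levels. In electronic energy in the gas phase, the change from B3LYP-D3(BJ)/def2-SVP to B3LYP/6-31G(d)//B3LYP-D3(BJ)/def2-SVP moves the barrier, counted from the reactant at its lowest located minimum, by 0.3 kcal/mol, which counts as about the same. For the second single-point level, in electronic energy in the gas phase, the change from B3LYP-D3(BJ)/def2-SVP to M06-2X/6-31G(d)//B3LYP-D3(BJ)/def2-SVP raises the barrier, counted from the reactant at its lowest located minimum, by 11.1 kcal/mol. Outside that comparison, ωB97M-V/def2-TZVP, which benchmarks usually find more accurate, gives this step a barrier of 41.4 kcal/mol and a reaction energy of -6.5 kcal/mol on the same geometries.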